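The methylthio member: `Clc1ccc([C:6]#[N+:2][S-:1])cc1.CS[CH:8]=[CH2:9]>>CS[C@@H:8]1[S:1][N:2]=[C:6](c2ccc(Cl)cc2)[CH2:9]1`

The carbamoyl member: `Clc1ccc([C:6]#[N+:2][S-:1])cc1.NC(=O)[CH:8]=[CH2:9]>>NC(=O)[C@H:8]1[S:1][N:2]=[C:6](c2ccc(Cl)cc2)[CH2:9]1`

The two reactions shown share their class: either one, taken from left to right as drawn, is a 1,3-dipolar cycloaddition of a nitrile sulfide to an alkene.

Both members start from the same nitrile sulfide, `Clc1ccc([C:6]#[N+:2][S-:1])cc1`: a para-chlorophenyl group on C6, C6 bonded to N2, and N2 bonded to S1, with a positive formal charge on N2 and a negative one on S1. Its partner on the left-hand side of each reaction is an alkene with the double bond C9-C8, where C9 is a methylene end. The right-hand side of each reaction is one molecule, built around a five-membered ring of S1, N2, C6, C9 and C8. Two new bonds close that ring: C6-C9 and S1-C8. No connection between two atoms is gone. C6-N2, triple on the left, is a double bond on the right, and C9-C8 drops to a single bond. The formal charges on N2 and S1 are absent on the right.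

The one group that is changed stands on C8. In the methylthio member it is a methylthio group, attached to C8 through its sulfur. In the carbamoyl member it is a carbamoyl group, attached to C8 through its carbonyl carbon. On the left-hand side the group sits directly on C8, an alkene carbon, and C9 is its neighbour. On the right-hand side it sits on C8 again, now a ring carbon bonded to S1 and C9.

Neither the kind of energy nor the medium changes: each number is an electronic reaction energy in the gas phase; the same structures, those optimised at B3LYP-D3(BJ)/def2-SVP, are used at both levels; for both members the reaction energy is taken between the separate, relaxed molecules of the two sides, right-hand side less left-hand side; lower means more negative or less positive, and a lower member is named only where the two differ by more than 1.0 kcal/mol.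

The methylthio member's reaction energy at B3LYP/def2-SVP amounts to -36.3 kcal/mol, the carbamoyl member's to -37.6 kcal/mol; the carbamoyl member's reaction energy is the lower of the two, by 1.3 kcal/mol.

The methylthio member has a reaction energy of -47.0 kcal/mol at B3LYP-D3(BJ)/def2-SVP, the carbamoyl member one of -46.6 kcal/mol; with a difference of 0.4 kcal/mol no lower member is named.

Subtracting the methylthio member's reaction energy from the carbamoyl member's gives the energy of a formal exchange: the carbamoyl member's reaction forwards, the methylthio member's backwards.

As the level changes, the methylthio member's reaction energy shifts by -10.7 kcal/mol, the carbamoyl member's by -9.0 kcal/mol; the difference was -1.3 kcal/mol and becomes +0.4 kcal/mol: a change of 1.7 kcal/mol.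

For 1,143 counted pairs from 638 reactions of the class, the median sizes are 10.1 kcal/mol for the shift of a reaction energy and 0.8 kcal/mol for the change of a difference; in eight pairs out of ten the change stays at 1.9 kcal/mol or less; ranking is possible at B3LYP/def2-SVP for 887 pairs: at B3LYP-D3(BJ)/def2-SVP the ranking comes out the same in 799, opposite in 6, too close to call in 82; the pairs counted for the class include this pair.

On a further pair from this class, the difference at B3LYP/def2-SVP is kept as the estimate at B3LYP-D3(BJ)/def2-SVP, with 1.9 kcal/mol either way covering eight cases out of ten; in 799 of the 887 ranked pairs the lower member stays the same; one reaction energy alone shifts by 10.1 kcal/mol in the median, at least double the 0.8 kcal/mol of a difference; agreement between the two settings is counted; the accuracy of either level is a separate matter.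

This pair: a change of 1.7 kcal/mol in the difference, within the 1.9 kcal/mol that covers eight pairs in ten; and a ranking is possible at B3LYP/def2-SVP (the carbamoyl member lower) but not at B3LYP-D3(BJ)/def2-SVP.

How often such an estimate holds was counted on some computed cases of the class; for further cases it may hold less often.

B3LYP-D3(BJ)/def2-SVP puts the reaction energies too high: on the same geometries ωB97M-V/def2-TZVP gives -54.1 kcal/mol for the methylthio member and -54.1 kcal/mol for the carbamoyl member.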